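I start with what the forecaster could see. It had the two drawn structures, the list of bonds that change, and the question. It had no energy, no length, no bond order.

I read the same drawings. The open chain is `C/[CH:3]=[C:5](/O)[N:1]=[CH2:9]`. C9 is a methylene end, doubly bonded to N1. N1 is singly bonded to C5. C5 carries the hydroxyl group and is doubly bonded to C3. C3 carries the methyl group and one hydrogen. Four atoms in a row, two double bonds, one single bond between them.

The product is `C[C@H:3]1[CH2:9][N:1]=[C:5]1O`. It is a ring of four atoms as drawn. C3-C9 forms. C5-C3 drops to a single bond. C5-N1 rises to a double bond. C9-N1 drops to a single bond. So one new sigma bond joins the two ends of the chain, and the double bond moves to the middle.

Now the forecaster's reasoning. The forecaster pictured a thermal ring closure of four electrons in which the two ends would have to twist toward each other. The forecaster reasoned that closing a small ring would cost the chain its conjugation. It thought the hydroxyl and methyl groups would do nothing to ease that cost. The forecaster concluded that the product should lie above the open chain and that the barrier should be high. The forecaster inferred that a saddle point on such a climb should look like the ring, so it should come late. The forecaster argued that the new bond should still be long there, since bond making would trail the twisting of the ends and the shifting of the pi electrons.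

I move to the calculation. I take the geometry before anything else. The four reacting atoms form a ring of four atoms at the transition state. The optimised saddle point has a C3-C9 distance of 2.21 Å at the transition state. On that length, the forecast of 2.15 Å for C3-C9 is 0.06 Å shorter than the calculated value and counts as a hit. For scale, the closed ring shows a C3-C9 distance of 1.56 Å at the product end of the path.

How far have the bonds come? I need a convention: bond orders are Wiberg bond orders in the IAO basis and charges are IAO charges, at B3LYP-D3(BJ)/def2-SVP. The new bond appears as C3-C9 with a bond order of 0.55 at the transition state. The old double bonds show up as C5-C3 with a bond order of 1.26 and C9-N1 with a bond order of 1.36. The middle bond stands as C5-N1 with a bond order of 1.46. By the progress count, C3-C9 has made 52% of its change in bond order. As for the course of the path, the path has a single stage. Where does the saddle point sit along it? The blind forecast that the transition state would be late does not hold: the saddle point is central.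

I check the two carbon ends for charge. The methyl-bearing end carries -0.23 e on C3 at the reactant end of the path and -0.21 e on C3 at the transition state. The methylene end carries -0.09 e on C9 at the reactant end of the path and -0.09 e on C9 at the transition state.

Now energies. I fix the convention once: what follows is electronic energy at ωB97M-V/def2-TZVP on geometries from B3LYP-D3(BJ)/def2-SVP in the gas phase wherever nothing else is named, with each barrier counted from the minimum at the reactant end of the path. Between open chain and ring the calculation finds a -8.9 kcal/mol reaction energy in electronic energy between the minima at the two ends of the path at ωB97M-V/def2-TZVP//B3LYP-D3(BJ)/def2-SVP in the gas phase. The blind forecast that the product would lie above the open chain does not hold at this level.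

Then the height of the saddle point. One functional on the same geometries yields a barrier of 38.3 kcal/mol in electronic energy above the minimum at the reactant end of the path at M06-2X/def2-TZVP//B3LYP-D3(BJ)/def2-SVP in the gas phase. The geometry method itself returns a barrier of 36.9 kcal/mol in electronic energy above the minimum at the reactant end of the path at B3LYP-D3(BJ)/def2-SVP in the gas phase. The reference value is a barrier of 36.6 kcal/mol in electronic energy above the minimum at the reactant end of the path at ωB97M-V/def2-TZVP//B3LYP-D3(BJ)/def2-SVP in the gas phase. Set against this, the blind forecast of 42.0 kcal/mol for the barrier in electronic energy above the minimum at the reactant end of the path at ωB97M-V/def2-TZVP//B3LYP-D3(BJ)/def2-SVP in the gas phase lies 5.4 kcal/mol over the calculated value.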